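Which bonds change in the step `Clc1ccc([C:1](=[CH2:6])[N-:8][N+:3]#[C:7]c2ccccc2)cc1>>Clc1ccc([C:1]2=[N:8][N:3]=[C:7](c3ccccc3)[CH2:6]2)cc1`, and what barrier does the calculation give for it? C1 and C7 are the two carbons that bear aryl groups: C1 bears a chlorophenyl group with its chlorine para to C1, and C7 bears an unsubstituted phenyl group. N8 sits next to C1, and N3 sits next to C7. As drawn, from left to right, this step is a 1,5-electrocyclisation of an N-vinyl nitrile imine.

In the reactant `[CH2:6]=[C:1]([N-:8][N+:3]#[C:7]c1ccccc1)c1ccc(Cl)cc1`, the labelled atoms run as an open chain from C6 through C1, N8 and N3 to C7. C6 is a methylene end, doubly bonded to C1. N8 bears the formal negative charge and is singly bonded to C1 and to N3. N3 bears the formal positive charge and is triply bonded to C7. Neither nitrogen carries a hydrogen or a substituent outside this chain.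

One new bond forms: C7-C6 joins the two ends of the chain. No bond breaks as drawn. N8-C1 rises to a double bond. C7-N3 drops to a double bond. C1-C6 drops to a single bond. N8 and N3 stay joined by a single bond as drawn, and no hydrogen changes its place.

The product `Clc1ccc([C:1]2=[N:8][N:3]=[C:7](c3ccccc3)[CH2:6]2)cc1` holds a new five-membered ring and has no formal charges. In this ring, C6 is a methylene carbon between C1 and C7, and each of those two carbons bears its aryl group and a double bond to nitrogen.

Counted from the reactant at its lowest located minimum: electronic energies, gas phase, geometries from B3LYP-D3(BJ)/def2-SVP throughout. This step's barrier reads 16.0 kcal/mol at B3LYP-D3(BJ)/def2-SVP and 15.0 kcal/mol at B3LYP-D3(BJ)/def2-TZVP, a move by -1.0 kcal/mol. Among the 100 steps of its class computed alike the median move is -1.2 kcal/mol; between -1.5 kcal/mol and -0.8 kcal/mol lie eight of ten: this step lies inside that span. A next step of this class computed alike: its barrier at B3LYP-D3(BJ)/def2-SVP plus the class's median, give or take 0.4 kcal/mol, is what to expect at B3LYP-D3(BJ)/def2-TZVP: it held in eight of ten or more of these steps. This step's own sum, 14.8 kcal/mol, misses its barrier at B3LYP-D3(BJ)/def2-TZVP by 0.2 kcal/mol: within the allowance; taken as it is, the barrier at B3LYP-D3(BJ)/def2-SVP misses that at B3LYP-D3(BJ)/def2-TZVP by 1.0 kcal/mol; this step is one of the 100 steps counted.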